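The forecaster thought of a linear dipole with two reacting ends on seeing the structures. The step as drawn is `CCOc1cccc([C:7]#[N+:1][S-:5])c1.Br[C:2]#[CH:6]>>CCOc1cccc(-[c:7]2[n:1][s:5][cH:6][c:2]2Br)c1`. As drawn, from left to right, this step is a 1,3-dipolar cycloaddition of a nitrile sulfide to an alkyne. Partner A is `CCOc1cccc([C:7]#[N+:1][S-:5])c1`, which bears N1, S5 and C7, and partner B is `[CH:6]#[C:2]Br`, which bears C2 and C6.

What do the drawings alone settle? C7 carries the ethoxyphenyl ring and stands at one end of the chain C7, N1, S5, with S5 at the other end. As drawn, N1 bears the positive formal charge and S5 the negative one. The triple bond of partner B joins C2 and C6; C2 bears the bromine and C6 bears a hydrogen. Two bonds form, C7-C2 and S5-C6. The product holds a five-membered ring, in which nitrogen and sulfur are neighbours. In that ring N1 remains bonded to C7 and S5, and the bromine remains on C2.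

How high should the climb be? The forecaster thought nitrile sulfides quite reactive, since the separated dipole should carry little stabilization and the product should gain an aromatic ring. It concluded that the step should be strongly exothermic and that the barrier should be low.

How long should the forming bonds be at the transition state? The forecaster reasoned that the large sulfur should make a long bond to carbon in the product. It guessed a distance for each of the two forming bonds.

And how should that transition state look? The forecaster expected an early one from the strong exothermicity and the long partial bonds.

Now to the calculation, and to the shape of the path. Along the path the bonds change in one stage, and the saddle point has a single imaginary frequency of 378i cm-1. How is the motion in that mode shared out? C7-C2 makes up 79% of the stretching of the two forming bonds in the imaginary mode, and S5-C6 makes up 21% of the stretching of the two forming bonds in the imaginary mode.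

What are the distances at the saddle point? Start with the carbon end. The optimised structure has a C7-C2 distance of 2.40 Å at the transition state. The forecast of 2.25 Å for C7-C2 was 0.15 Å too short, which counts as a hit. Next comes the sulfur end, with an S5-C6 distance of 2.66 Å. The forecast of 2.50 Å for S5-C6 was 0.16 Å too short. Set beside these, the finished ring has a C7-C2 distance of 1.45 Å at the product end of the path and an S5-C6 distance of 1.72 Å.

How far have the bonds come by then? By bond order is meant the Wiberg bond order in the IAO basis, by charge the IAO charge, at B3LYP-D3(BJ)/def2-SVP. The new bonds stand at a bond order of 0.20 for C7-C2 at the transition state and a bond order of 0.25 for S5-C6. The bonds drawn triple in the reactants show a bond order of 2.20 for C7-N1 and a bond order of 2.59 for C2-C6. C7-C2 has covered 17% of the way to its product bond order, and S5-C6 has covered 21% of the way to its product bond order. The two forming bonds have made 19% of their change in bond order on average, and the structure has a synchronicity of 0.89 at the transition state. S5-C6 and C7-C2 are about equally far along at the transition state. The blind forecast that the transition state would be early holds: this is an early transition state.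

Where does charge move on the way to the saddle point? S5 starts with a charge of -0.11 e on S5 at the reactant end of the path and arrives at a charge of 0.05 e on S5 at the transition state. On the alkyne, C2 starts with a charge of -0.19 e on C2 at the reactant end of the path and arrives at a charge of -0.23 e on C2 at the transition state.

The question now turns to energies. Barriers are counted from the separated molecules; unless something else is named they are given in electronic energy, in the gas phase, at ωB97M-V/def2-TZVP//B3LYP-D3(BJ)/def2-SVP.

What do the frontier orbitals offer? The ladder starts from the HOMO of partner A at -5.7 eV at B3LYP-D3(BJ)/def2-SVP and the LUMO of partner A at -1.8 eV at B3LYP-D3(BJ)/def2-SVP. Beside them stand the HOMO of partner B at -7.4 eV at B3LYP-D3(BJ)/def2-SVP and the LUMO of partner B at 0.0 eV at B3LYP-D3(BJ)/def2-SVP. Across the two pairings, the gap from the HOMO of partner A to the LUMO of partner B at B3LYP-D3(BJ)/def2-SVP, 5.7 eV, and the gap from the HOMO of partner B to the LUMO of partner A at B3LYP-D3(BJ)/def2-SVP, 5.6 eV, are about the same.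

What does it cost to bring the two molecules into their shapes at the saddle point? The answer starts with distortion: the electronic distortion energy of partner B at B3LYP-D3(BJ)/def2-SVP in the gas phase, 11.0 kcal/mol, is smaller than that of partner A, 12.5 kcal/mol. Against that stands an electronic interaction energy of -15.9 kcal/mol between the two distorted partners at the transition state at B3LYP-D3(BJ)/def2-SVP in the gas phase. The 12.5 kcal/mol of electronic energy to distort partner A, the 11.0 kcal/mol of electronic energy to distort partner B and the electronic interaction energy of -15.9 kcal/mol between them add up to the barrier of 7.6 kcal/mol in electronic energy above the separated molecules at B3LYP-D3(BJ)/def2-SVP in the gas phase.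

What does the whole step release? The calculation assigns it a -89.7 kcal/mol reaction energy in electronic energy between the separate, relaxed molecules of the two sides at ωB97M-V/def2-TZVP//B3LYP-D3(BJ)/def2-SVP in the gas phase.

That leaves the barrier itself. The climb comes out as an 11.7 kcal/mol barrier in electronic energy above the separated molecules at ωB97M-V/def2-TZVP//B3LYP-D3(BJ)/def2-SVP in the gas phase. The blind forecast of 15.0 kcal/mol for the barrier in electronic energy above the separated molecules at ωB97M-V/def2-TZVP//B3LYP-D3(BJ)/def2-SVP in the gas phase was 3.3 kcal/mol too high.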